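Notes to self, beginning with what the drawing puts on the reacting atoms: `C[N:2]([C:6](c1cccc(Cl)c1)=[O:7])[SiH:9](C)C>>C/[N:2]=[C:6](\c1cccc(Cl)c1)[O:7][SiH:9](C)C`.

The step drawn here, read from left to right, is a 1,3-shift of a silyl group from nitrogen to oxygen.

In the reactant, N2 has three neighbours: a methyl group, the carbonyl carbon C6 and the silicon Si9. It carries no hydrogen, and the reactant is a tertiary amide with a silyl group on its nitrogen. C6 stands between N2 and O7 and also bears the aryl ring, a phenyl ring with a chlorine meta to the ring carbon bonded to C6. O7 is the carbonyl oxygen, double-bonded to C6 and bonded to nothing else. Si9 has four neighbours: one hydrogen, two methyl groups and N2. Its one link to the rest of the molecule is the bond to N2.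

Read along the connections, the reacting atoms make a chain of four: Si9, N2, C6, O7, with silicon at one end and oxygen at the other. Every change lies within this chain. Si9-N2 breaks. Si9-O7 forms, joining the two ends of the chain. N2-C6 rises to a double bond. C6-O7 drops to a single bond.

What is new in the product is a silyl imidate unit: O7 now bears Si9, and N2 is doubly bonded to C6. The hydrogen and the two methyl groups on silicon, the methyl group on N2 and the chlorinated aryl ring keep their bonds from one side to the other. Reactant and product are isomers, and both are drawn as neutral molecules with no formal charges.

In this class one molecule passes through the saddle point; level, geometries and harmonic frequencies: B3LYP-D3(BJ)/def2-SVP, gas phase; both barriers count from the reactant at its lowest located minimum.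

Vibrations keep half a quantum each even at absolute zero: the zero-point energy; its change on the way to the saddle point goes into the barrier.

The barrier goes from 14.4 kcal/mol in electronic energy to 13.9 kcal/mol with zero-point energy: by -0.5 kcal/mol.

104 reactions counted for the class: a median correction of -0.5 kcal/mol, four in five between -0.8 kcal/mol and -0.3 kcal/mol.

What to try on a further reaction of the class: take off 0.5 kcal/mol, allow a margin of 0.3 kcal/mol; at least four cases in five stayed inside that.

14.4 kcal/mol less 0.5 kcal/mol leaves 13.9 kcal/mol; computed: 13.9 kcal/mol; the gap, 0.0 kcal/mol, lies inside the margin.

How often such an estimate holds was counted on some computed cases of the class; for further cases it may hold less often.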